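Let us start with what you can read off the drawing of `N[C:1](N[C:5](=O)[O:8]O)=[O:4]`. C1 is a carbonyl carbon: it carries O4 by a double bond, an amino group, and the ring-to-be nitrogen that links it to C5. C5 is a carbonyl carbon as well, with its own doubly bonded oxygen, and it holds O8, the inner oxygen of a hydroperoxy group. What sits between the two carbons? One nitrogen with its hydrogen, nothing else.

Now look at the product, `N[C:1]1([O:8]O)N[C:5](=O)[O:4]1`. The hydroperoxy group has changed its seat. C5-O8 breaks, and C1-O8 forms. In the same step C5-O4 forms, and C1-O4 drops to a single bond. C1, the bridging nitrogen, C5 and O4 now make up a small ring in the drawn product, and C1 has become a carbon with four single bonds: to the amino group, to O8, to the nitrogen and to O4.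

Which atoms have to meet at the saddle point? C1, O4, C5 and O8: there the reacting atoms form a ring of four atoms.

That leaves the questions you cannot settle from a drawing. How high is the barrier for this exchange? How does its value depend on the level chosen for the energy, once the structures are fixed? And how does the product end of the path lie against the reactant end?

A word on conventions comes next: the level is B3LYP-D3(BJ)/def2-SVP in the gas phase and the energies are given in electronic energy, unless something else is named; a barrier is counted from the minimum at the reactant end of the path. The saddle point and the minima on both sides were optimised at that level, and each of the other levels is a single point on those structures.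

Take the barrier, level by level: on the geometries optimised at B3LYP-D3(BJ)/def2-SVP, the saddle point's and those of the minima on both sides, the barrier in electronic energy above the minimum at the reactant end of the path in the gas phase comes to 75.6 kcal/mol at B3LYP-D3(BJ)/def2-SVP, 75.9 kcal/mol at B3LYP/def2-SVP, 76.5 kcal/mol at M06-2X/def2-TZVP and 72.1 kcal/mol at ωB97M-V/def2-TZVP.

What about the two ends of the path? At the geometry's own level you find a reaction energy of 25.0 kcal/mol in electronic energy between the minima at the two ends of the path at B3LYP-D3(BJ)/def2-SVP in the gas phase. Leaving out the dispersion term yields a reaction energy of 25.4 kcal/mol in electronic energy between the minima at the two ends of the path at B3LYP/def2-SVP//B3LYP-D3(BJ)/def2-SVP in the gas phase. Next in the row stands a reaction energy of 20.4 kcal/mol in electronic energy between the minima at the two ends of the path at M06-2X/def2-TZVP//B3LYP-D3(BJ)/def2-SVP in the gas phase. The remaining level returns a reaction energy of 19.5 kcal/mol in electronic energy between the minima at the two ends of the path at ωB97M-V/def2-TZVP//B3LYP-D3(BJ)/def2-SVP in the gas phase.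

Now set each barrier against that of the geometry's own level, in the same order. To begin with, going from B3LYP-D3(BJ)/def2-SVP to B3LYP/def2-SVP//B3LYP-D3(BJ)/def2-SVP, in electronic energy in the gas phase, moves the barrier, counted from the minimum at the reactant end of the path, by 0.4 kcal/mol, which counts as about the same. Then, going from B3LYP-D3(BJ)/def2-SVP to M06-2X/def2-TZVP//B3LYP-D3(BJ)/def2-SVP, in electronic energy in the gas phase, moves the barrier, counted from the minimum at the reactant end of the path, by 1.0 kcal/mol, which counts as about the same. Finally, going from B3LYP-D3(BJ)/def2-SVP to ωB97M-V/def2-TZVP//B3LYP-D3(BJ)/def2-SVP, in electronic energy in the gas phase, lowers the barrier, counted from the minimum at the reactant end of the path, by 3.4 kcal/mol.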